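Read this step with me from left to right, and keep your eye on the atoms that carry labels: `CS[C:6](=[S:8])[O:5][c:2]1ccccc1Cl>>CS[C:6]([S:8][c:2]1ccccc1Cl)=[O:5]`. What sits around them on the left? C2 is a ring carbon bonded to O5, and the ring carbon next to C2 carries a chlorine. O5 is bonded to C6. C6 holds S8 by a double bond and also bears a sulfur with a methyl group on it.

The step drawn here, read from left to right, is a 1,3 shift of an aryl group from oxygen to sulfur in O-aryl thiono compounds.

Which bonds have to change? C2-S8 forms and C2-O5 breaks. In the drawing, O5-C6 rises to a double bond and C6-S8 drops to a single bond. That leaves you with open questions. How long are the forming and breaking bonds at the transition state? Has one of them come further than the other? And what does the climb cost?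

Start with the lengths. At the two ends of the path you have C2-O5 measuring 1.38 Å at the reactant end of the path and C2-S8 measuring 1.78 Å at the product end of the path. The saddle point between those ends has C2-S8 at 2.29 Å and C2-O5 at 1.85 Å at the transition state.

How far has each bond come? For that you need a measure: by bond order is meant the Wiberg bond order in the IAO basis, by charge the IAO charge, at B3LYP-D3(BJ)/def2-SVP. On that measure, C2-S8 has made 52% of its change in bond order at the transition state, and C2-O5 has made 54% of its change in bond order. At the transition state, C2-O5 and C2-S8 are about equally far along.

What about the bonds to C6? The saddle point shows an O5-C6 bond order of 1.42 at the transition state and a C6-S8 bond order of 1.32.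

Where does this place the transition state on the path? The transition state is central, and the path has a single stage.

Now look at the two atoms that trade the ring. Which of them gives up electrons? S8 goes from a charge of -0.14 e on S8 at the reactant end of the path to a charge of -0.02 e on S8 at the transition state. O5 goes from a charge of -0.29 e on O5 at the reactant end of the path to a charge of -0.37 e on O5 at the transition state.

How high is the climb? Unless something else is named, an energy here is an electronic energy at PBE0-D3(BJ)/def2-SVP on geometries from B3LYP-D3(BJ)/def2-SVP in the gas phase and a barrier is counted from the reactant at its lowest located minimum. The calculation gives a barrier that comes to 41.1 kcal/mol above the reactant at its lowest located minimum, in electronic energy at PBE0-D3(BJ)/def2-SVP//B3LYP-D3(BJ)/def2-SVP in the gas phase.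

And where does the step end? You arrive at a reaction energy that comes to -13.5 kcal/mol between the reactant and the product, each at its lowest located minimum, in electronic energy at PBE0-D3(BJ)/def2-SVP//B3LYP-D3(BJ)/def2-SVP in the gas phase.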